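`C/[C:8](c1cccc([N+](=O)[O-])c1)=[S+:9]\[O-:2].CC(=O)[C:5]#[CH:3]`

What happens when this sulfine reacts with this alkyne, and what does its barrier come to?

Let us start with the ring of atoms in which the bonds change: at the saddle point the reacting atoms form a ring of five atoms, with C8, S9 and O2 from one molecule and C3 and C5 from the other. The reaction, as drawn, is `C/[C:8](c1cccc([N+](=O)[O-])c1)=[S+:9]\[O-:2].CC(=O)[C:5]#[CH:3]>>CC(=O)[C:5]1=[CH:3][C@:8](C)(c2cccc([N+](=O)[O-])c2)[S:9][O:2]1`. As drawn, from left to right, this step is a 1,3-dipolar cycloaddition of a sulfine (a thiocarbonyl oxide) to an alkyne.

Take the sulfine `C/[C:8](=[S+:9]\[O-:2])c1cccc([N+](=O)[O-])c1` atom by atom. C8 carries a methyl group and a phenyl ring with a nitro group in the meta position, and it is double-bonded to S9. S9 carries a formal positive charge and is singly bonded to O2, which carries a formal negative charge. C8, S9 and O2 make a chain of three atoms, with C8 and O2 at its ends.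

The alkyne `[CH:3]#[C:5]C(C)=O` has a triple bond between C3 and C5. C3 is the terminal carbon and bears one hydrogen. C5 bears an acetyl group, and its carbonyl is drawn alike on both sides of the arrow.

Now the bonds. The carbon end of the chain joins the terminal carbon of the alkyne: C8-C3 forms. The oxygen end joins the other alkyne carbon: O2-C5 forms. C3-C5 drops to a double bond, and C8-S9 drops to a single bond.

The product is a five-membered ring closed by the two new bonds, with sulfur and oxygen as neighbours in it, and the formal charges on S9 and O2 are gone. C8 now bears four different substituents, the methyl group, the aryl ring, S9 and C3, and it is drawn with one configuration. O2 now links S9 to C5.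

Counted from the separated molecules; in this class two molecules meet at the saddle point; all at B3LYP-D3(BJ)/def2-SVP, geometries and harmonic frequencies too, as ideal gases at 298.15 K and 1 atm each. Added here are the changes in zero-point energy and thermal enthalpy and the entropy term, which is minus the temperature times the change in entropy. 8.2 kcal/mol in electronic energy, 22.4 kcal/mol in free energy: a correction of +14.2 kcal/mol. By itself the entropy term is +13.7 kcal/mol: two molecules that moved freely are one unit at the saddle point, and that motion is now vibration. 615 reactions of the class are counted: their median correction is +13.8 kcal/mol, and four of five run from +12.6 kcal/mol to +15.3 kcal/mol; here it lies inside that range. For a further reaction of the class: its electronic barrier plus 13.8 kcal/mol, margin 1.5 kcal/mol: enough in at least four of five counted reactions. For this reaction the sum is 22.0 kcal/mol, the computed barrier 22.4 kcal/mol: a gap of 0.4 kcal/mol, inside the margin. Oxidised sulfur needs a larger basis than def2-SVP. This step's electronic barrier is better taken from ωB97M-V/def2-TZVP, which on the same geometries gives 18.0 kcal/mol.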